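Start with what hangs on the reacting atoms in this drawing: `COC(=O)[C:5]#[N+:1][S-:8].CC(C)C(=O)[CH:3]=[CH2:9]>>COC(=O)[C:5]1=[N:1][S:8][C@@H:3](C(=O)C(C)C)[CH2:9]1`. The step drawn here, read from left to right, is a 1,3-dipolar cycloaddition of a nitrile sulfide to an alkene.

The nitrile sulfide `COC(=O)[C:5]#[N+:1][S-:8]` is a short open chain: a methyl ester sits on C5, C5 is triple-bonded to N1, and N1 is bonded to S8, with a formal plus charge on N1 and a formal minus charge on S8. The alkene `[CH2:9]=[CH:3]C(=O)C(C)C` is a vinyl ketone with an isopropyl group on its carbonyl carbon. Its C3 carries the ketone carbonyl and one hydrogen, and its C9 is the unsubstituted methylene end. The product `COC(=O)[C:5]1=[N:1][S:8][C@@H:3](C(=O)C(C)C)[CH2:9]1` is a neutral five-membered ring holding one sulfur, one nitrogen and three carbons. Two bonds are new on the product side: C5-C9 forms, joining the ester-bearing carbon to the methylene end, and S8-C3 forms, joining sulfur to the ketone-bearing carbon. No bond is gone outright in the drawing: C5-N1 drops from a triple to a double bond, and C9-C3 drops to a single bond. In the product, C3 carries sulfur, C9, the ketone carbonyl and a hydrogen, and it is drawn as a stereocentre with one defined configuration.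

A reaction energy is the difference between the separate, relaxed molecules of the two sides; one set of geometries, optimised at B3LYP-D3(BJ)/def2-SVP, serves both levels; the energies are electronic, in the gas phase. From B3LYP-D3(BJ)/def2-SVP to ωB97M-V/def2-TZVP this step's reaction energy goes from -49.9 kcal/mol to -59.1 kcal/mol, a shift of -9.2 kcal/mol. In this class, with 792 steps counted, the same change of level shifts the reaction energy by -7.6 kcal/mol in the median, by -9.4 kcal/mol to -6.3 kcal/mol in eight of ten; this step is among those counted and lies inside that span. Given a further step of the class, take 7.6 kcal/mol off its reaction energy at B3LYP-D3(BJ)/def2-SVP to estimate the one at ωB97M-V/def2-TZVP, usually to within 1.8 kcal/mol, that span's farthest reach from its median; the margin tells how well the one level can stand in for the other in this class, not how accurate either is. Worked on this step, -49.9 kcal/mol less 7.6 kcal/mol makes -57.5 kcal/mol, where ωB97M-V/def2-TZVP gives -59.1 kcal/mol; the difference, 1.6 kcal/mol, is inside the margin.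

How often such an estimate holds was counted on some computed cases of the class; for further cases it may hold less often.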